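Question: for the rearrangement `[H]/[O+]=[C-:6]/[CH:3]1C(=O)N[C:5]1=O>>O=C1N[C:5](=O)[C:6](O)=[CH:3]1`, state which bonds change, where the transition state lies on the path, how the changing bonds stand there, and how high the barrier is.

Answer. The reactant `[H]/[O+]=[C-:6]/[CH:3]1C(=O)N[C:5]1=O` holds a ring of four atoms: the nitrogen with its hydrogen, two carbonyl carbons on either side of it, and C3, which bridges the two carbonyl carbons. C5 is one of these carbonyl carbons; it is bonded to the nitrogen, to its own oxygen and to C3. C3 bears one hydrogen and, outside the ring, the carbon C6. As drawn, C6 has a formal negative charge and is joined to a protonated oxygen with a formal positive charge, and it has two neighbours only, C3 and that oxygen. The product `O=C1[CH:3]=[C:6](O)[C:5](=O)N1` is a ring of five atoms in which C6, now bearing a hydroxyl group, stands between C5 and C3.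

The bond changes can be read from this comparison. C5-C6 forms. C5-C3 breaks. C6-C3, drawn single in the reactant, rises to a double bond, and the bond from C6 to its oxygen, drawn double, drops to a single bond. The carbonyl carbon C5 thus moves from C3 to the neighbouring C6, and the reacting atoms C3, C5 and C6 form a ring of three atoms at the transition state.

Three things remain open. Where on the path does the transition state lie? How do C5-C6 and C5-C3 stand against each other there? How high is the climb?

Two conventions are needed for the answers. For the bonds, by bond order is meant the Wiberg bond order in the IAO basis. For the energies, the level is B3LYP-D3(BJ)/def2-SVP in the gas phase and the energies are given in electronic energy, unless something else is named; a barrier is counted from the minimum at the reactant end of the path.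

The place to start is the reactant end of the stretch, where the thing to look at is the distance from C5 to each of its two partners. In the computed path, 1% into the stretch of the path in which the bonds change, the electronic energy at B3LYP-D3(BJ)/def2-SVP in the gas phase stands at 3.6 kcal/mol above the minimum at the reactant end of the path; C5-C6 is 2.29 Å long (bond order 0.06), C5-C3 is 1.59 Å long (0.82).

Next to look at is the top of the profile, with the same two distances and bond orders around C5. As to its place, the transition state comes at 39% of the stretch of the path in which the bonds change. At that point, 39% into the stretch of the path in which the bonds change, the electronic energy at B3LYP-D3(BJ)/def2-SVP in the gas phase stands at 11.7 kcal/mol above the minimum at the reactant end of the path; C5-C6 is 1.99 Å long (bond order 0.34), C5-C3 is 1.80 Å long (0.54).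

How far along is this saddle point in terms of the bonds? Judged by how far the bond changes have come, the transition state is early. Does one of the two bonds at C5 run in front of the other? The calculation finds that at the transition state, C5-C3 and C5-C6 are about equally far along. As for the form of the profile, the path runs in one stage.

What remains is the height of the climb. Migration of C5 costs a barrier of 11.7 kcal/mol in electronic energy above the minimum at the reactant end of the path at B3LYP-D3(BJ)/def2-SVP in the gas phase. A single-point energy on the same geometries yields a barrier of 12.5 kcal/mol in electronic energy above the minimum at the reactant end of the path at ωB97M-V/def2-TZVP//B3LYP-D3(BJ)/def2-SVP in the gas phase.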